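`CC(C)CC[CH:4]=[O+:7][BH3-:3]`

The bonds to be made and broken, H3-C4 and B3-H3, stand in the reaction as drawn: `CC(C)CC[CH:4]=[O+:7][BH3-:3]>>CC(C)CC[CH2:4][O:7][BH2:3]`. As drawn, from left to right, this step is a hydride shift from boron to carbon in the Lewis adduct of a borane and a carbonyl compound. The reactant is one molecule built from two parts. The carbonyl part is an aldehyde: C4 carries one hydrogen of its own, a double bond to O7, and a carbon chain of two methylene groups that ends in a carbon bearing two methyl groups. The borane part is a boron atom, B3, with three hydrogens, one of them named H3, and a fourth bond, to O7. The adduct is drawn with formal charges on this link, plus on O7 and minus on B3. O7 has two neighbours, C4 and B3. The path of bonds from H3 to C4 therefore runs through B3 and O7. In the step, the B3-H3 bond breaks and the new H3-C4 bond forms. The C4-O7 bond drops to a single bond. The B3-O7 bond is drawn as a single bond on both sides of the arrow. The two other hydrogens on B3 stay there, and the carbon chain stays on C4. The product is drawn with no formal charges, and its new bond is H3-C4: C4 now bears two hydrogens, the chain and a single bond to O7, while B3 bears two hydrogens and O7, three bonds in all. Counted from the reactant at its lowest located minimum; in this class one molecule passes through the saddle point; all at B3LYP-D3(BJ)/def2-SVP in the gas phase, the geometries and harmonic frequencies too. Zero-point energy is what a molecule's vibrations keep at absolute zero; a barrier takes in its change from starting point to saddle point. This reaction's barrier: 16.2 kcal/mol in electronic energy, 15.0 kcal/mol with zero-point energy; the correction is -1.2 kcal/mol. In the 177 reactions counted for this class the median correction is -0.9 kcal/mol, four in five from -1.2 kcal/mol to -0.7 kcal/mol. A margin of 0.3 kcal/mol around the electronic barrier less 0.9 kcal/mol took in at least four in five of these reactions: keep it for a further reaction. What the median correction gives here, 15.3 kcal/mol, misses the computed 15.0 kcal/mol by 0.3 kcal/mol: inside the margin.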